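The bonds to be broken in `CC(=O)O[C:10]1=[C:5](C)[C:6](=[O:9])[C:8](=[O:7])[O:4]1>>CC(=O)O[C:10]([C:5](C)=[C:6]=[O:9])=[O:4].[C-:8]#[O+:7]` are O4-C8 and C8-C6; whatever is made is made between atoms already joined in the reactant. As drawn, from left to right, this step is a loss of carbon monoxide from a furan-2,3-dione to an alpha-oxoketene.

What does the reactant hold? Its ring has five atoms: O4, C8, C6, C5 and C10. C8 carries the carbonyl oxygen O7, C6 carries the carbonyl oxygen O9, and these two carbonyl carbons are neighbours in the ring. O4 links C8 to C10, and C10 is joined to C5 by a double bond.

What sits at the reacting atoms beyond the ring? C5 bears a methyl group, and C10 bears an acetyloxy group through its ester oxygen. None of the bonds inside these two groups is among those that change.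

What leaves the ring? O4-C8 and C8-C6 are both lost, and O7 remains as the one partner of C8. C8-O7 rises to a triple bond, and this pair departs as `[C-:8]#[O+:7]`, drawn with a formal negative charge on C8 and a formal positive charge on O7.

What remains of the ring? The other four ring atoms now form an open chain, `CC(=O)O[C:10](=[O:4])[C:5](C)=[C:6]=[O:9]`. O4-C10 rises to a double bond, which gives C10 a new carbonyl group beside its acetyloxy group. C5-C10 drops to a single bond, and C6-C5 rises to a double bond. C6-O9 is drawn double on both sides, and C6 now stands between two double bonds as the central carbon of the ketene unit.

Electronic energies in the gas phase, barriers from the reactant at its lowest located minimum; both levels on geometries from B3LYP-D3(BJ)/def2-SVP. Between B3LYP/def2-SVP and B3LYP-D3(BJ)/def2-SVP this step's barrier moves by -0.2 kcal/mol: from 23.0 kcal/mol to 22.8 kcal/mol. The 219 steps of its class computed alike show -0.5 kcal/mol in the median for that change, eight of ten between -1.0 kcal/mol and -0.2 kcal/mol: this step lies at the upper edge of that span. Between B3LYP/def2-SVP and B3LYP-D3(BJ)/def2-SVP the class's median move is small, -0.5 kcal/mol: on a next step of this class computed alike it is the allowance that counts: 0.5 kcal/mol around the barrier at B3LYP/def2-SVP with the median added, as in eight of ten or more of these steps. Tried on this step: 22.5 kcal/mol expected, 22.8 kcal/mol found at B3LYP-D3(BJ)/def2-SVP: off by 0.3 kcal/mol, inside the allowance.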